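In `O=[N+]([O-])c1ccc(/[CH:9]=[CH:2]\[CH2:5][SiH3:8])cc1>>O=[N+]([O-])c1ccc([C@@H:9]([CH:2]=[CH2:5])[SiH3:8])cc1`, Si8-C9 has to form and Si8-C5 has to break. The step drawn here, read from left to right, is a 1,3-silyl shift of an allylsilane. The reactant is built on a chain of three carbons, C5, C2 and C9, with a silyl group on C5 at one end and a benzene ring on C9 at the other. C5 is a methylene carbon, joined to C2 and to Si8. C2 carries one hydrogen and is doubly bonded to C9. C9 carries one hydrogen and the benzene ring. As drawn, the ring and C5 stand cis to each other across that double bond. Si8 carries three hydrogens, and C5 is its one carbon neighbour. The benzene ring bears a nitro group para to C9, drawn with its formal charges on nitrogen and on one oxygen, and the molecule as a whole is neutral. The ring and the nitro group stand unchanged on both sides of the arrow. In the step, the silyl group passes from one end of the chain to the other and keeps its three hydrogens. C2-C9 drops to a single bond, and C5-C2 rises to a double bond. New in the product are a terminal vinyl group, made up of C2 and C5, and a stereocentre at C9, which now bears hydrogen, Si8, C2 and the benzene ring and is drawn as one configuration. On geometries from B3LYP-D3(BJ)/def2-SVP throughout: electronic energies in the gas phase, with barriers from the reactant at its lowest located minimum. The barrier of this step: 45.3 kcal/mol at M06-2X/def2-TZVP; 47.5 kcal/mol at ωB97M-V/def2-TZVP; the move, +2.2 kcal/mol. Eight of ten of the 135 steps of its class computed alike show a move between +1.1 kcal/mol and +2.0 kcal/mol, with a median of +1.6 kcal/mol: this step lies over the upper end of that span. Add the class's median to a barrier at M06-2X/def2-TZVP: in eight of ten or more of these steps the sum lay within 0.5 kcal/mol of the barrier at ωB97M-V/def2-TZVP; on a next step of the class allow for as much. This step's own sum, 46.9 kcal/mol, misses its barrier at ωB97M-V/def2-TZVP by 0.6 kcal/mol: more than the allowance; taken as it is, the barrier at M06-2X/def2-TZVP misses that at ωB97M-V/def2-TZVP by 2.2 kcal/mol; this step is one of the 135 steps counted.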